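`C[C@H:7]([CH2:2][CH:9]=[CH2:4])[C:5](Cl)=[CH2:8]`

Notes on this one, starting from the drawing. C7 carries a methyl group and sits next to C5, which carries the chlorine and a double bond to the terminal C8. C7 is also bonded to the methylene C2, and C2 leads to C9, double bonded to the terminal C4.

As drawn: `C[C@H:7]([CH2:2][CH:9]=[CH2:4])[C:5](Cl)=[CH2:8]>>C/[CH:7]=[C:5](\Cl)[CH2:8][CH2:4][CH:9]=[CH2:2]`.

As drawn, from left to right, this step is a Cope rearrangement.

The new bond is C4-C8, and the one lost is C2-C7. C9-C2 and C7-C5 rise to double bonds, while C4-C9 and C5-C8 drop to single bonds. The ring of six reacting atoms is a boat at the saddle point.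

From these structures one would expect the boat to be costly, with C5 and C9 brought close. The forecaster reasoned that the methyl group on C7 should ease the barrier slightly, and that the chlorine on C5 should do so too. The forecaster reasoned that gaining an alkyl substituent and placing the chlorine on the more substituted double bond should make the step downhill.

Now the calculation. The setting, unless another is named: electronic energy, ωB97M-V/def2-TZVP//B3LYP-D3(BJ)/def2-SVP, the gas phase, with a barrier measured from the reactant at its lowest located minimum. In this setting the saddle point stands at a 43.7 kcal/mol barrier above the reactant at its lowest located minimum, in electronic energy at ωB97M-V/def2-TZVP//B3LYP-D3(BJ)/def2-SVP in the gas phase. On the height of that saddle point, the blind forecast of 39.0 kcal/mol for the barrier in electronic energy above the reactant at its lowest located minimum at ωB97M-V/def2-TZVP//B3LYP-D3(BJ)/def2-SVP in the gas phase came out 4.7 kcal/mol too low.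

Next, the kinds of energy, starting from that bare electronic figure. Zero-point energy brings a 42.5 kcal/mol barrier above the reactant at its lowest located minimum, in electronic energy with zero-point energy at ωB97M-V/def2-TZVP//B3LYP-D3(BJ)/def2-SVP in the gas phase. Enthalpy brings a 42.0 kcal/mol barrier above the reactant at its lowest located minimum, in enthalpy at ωB97M-V/def2-TZVP//B3LYP-D3(BJ)/def2-SVP in the gas phase. Harmonic free energy brings a 43.7 kcal/mol barrier above the reactant at its lowest located minimum, in free energy (harmonic, 1 atm) at ωB97M-V/def2-TZVP//B3LYP-D3(BJ)/def2-SVP in the gas phase. The other standard state gives a 43.7 kcal/mol barrier above the reactant at its lowest located minimum, in free energy (harmonic, 1 M) at ωB97M-V/def2-TZVP//B3LYP-D3(BJ)/def2-SVP in the gas phase.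

Grimme's treatment of low modes gives each vibration an entropy between that of a harmonic oscillator and that of a free rotor, closer to the rotor the softer the vibration, while zero-point energy and enthalpy stay harmonic. With it, the free energy shows a 43.2 kcal/mol barrier above the reactant at its lowest located minimum, in free energy (low modes after Grimme, 1 atm) at ωB97M-V/def2-TZVP//B3LYP-D3(BJ)/def2-SVP in the gas phase. The change of standard state then gives a 43.2 kcal/mol barrier above the reactant at its lowest located minimum, in free energy (low modes after Grimme, 1 M) at ωB97M-V/def2-TZVP//B3LYP-D3(BJ)/def2-SVP in the gas phase.

What about the starting point of the count? The path's own end offers one too, and there the calculation has a 43.7 kcal/mol barrier above the minimum at the reactant end of the path, in electronic energy at ωB97M-V/def2-TZVP//B3LYP-D3(BJ)/def2-SVP in the gas phase.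

Now where the step leads. The path ends at a reaction energy that comes to 0.4 kcal/mol between the minima at the two ends of the path, in electronic energy at ωB97M-V/def2-TZVP//B3LYP-D3(BJ)/def2-SVP in the gas phase. The step also has a reaction energy that comes to -0.9 kcal/mol between the minima at the two ends of the path, in electronic energy at B3LYP-D3(BJ)/def2-SVP in the gas phase. It also has a reaction energy that comes to -1.4 kcal/mol between the reactant and the product, each at its lowest located minimum, in electronic energy at ωB97M-V/def2-TZVP//B3LYP-D3(BJ)/def2-SVP in the gas phase. The blind forecast of -5.0 kcal/mol for the reaction energy in electronic energy between the reactant and the product, each at its lowest located minimum at ωB97M-V/def2-TZVP//B3LYP-D3(BJ)/def2-SVP in the gas phase came out 3.6 kcal/mol too low.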